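The structures of `COC(=O)[N:7]=[N+:4]=[N-:2].CCC[C:5](C)=[CH2:6]>>CCC[C@@:5]1(C)[N:2]=[N:4][N:7](C(=O)OC)[CH2:6]1` already say which groups sit at the reacting atoms. In the azide, N7 carries the methoxycarbonyl group through its carbonyl carbon, N4 is the central nitrogen with the formal positive charge, and N2 is the terminal nitrogen with the formal negative charge and no substituent. In the alkene, C6 is a methylene end with two hydrogens, whereas C5 carries a methyl group and a propyl chain. The two ends of the alkene differ, and the drawing joins them in one particular sense: N7, the substituted nitrogen, meets the methylene end C6, and N2 meets C5, the carbon with the two alkyl groups. Two bonds form, N7-C6 and N2-C5, and the atoms C5, C6, N7, N4 and N2 close a ring of five atoms. C6-C5 drops to a single bond, and N7-N4 drops to a single bond as well.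

As drawn, from left to right, this step is a 1,3-dipolar cycloaddition of an azide to an alkene.

How high is the barrier at this saddle point, and what exactly does that phrase refer to? Which kind of energy is being quoted, and counted from which zero? How far does the number move as zero-point energy, enthalpy and free energy take the place of the bare electronic energy, and how far with the treatment of soft vibrations and the choice of standard state?

An answer needs a convention. Unless something else is named, barriers are counted from the separated molecules and given in electronic energy, in the gas phase, at ωB97M-V/def2-TZVP//B3LYP-D3(BJ)/def2-SVP. The calculation gives a barrier of 21.8 kcal/mol above the separated molecules, in electronic energy at ωB97M-V/def2-TZVP//B3LYP-D3(BJ)/def2-SVP in the gas phase. Every other figure below belongs to the same saddle point.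

Zero-point energy is the next term. With it the saddle point carries a barrier of 22.7 kcal/mol above the separated molecules, in electronic energy with zero-point energy at ωB97M-V/def2-TZVP//B3LYP-D3(BJ)/def2-SVP in the gas phase. At B3LYP-D3(BJ)/def2-SVP in the gas phase, electronic energy with zero-point energy in place of electronic energy moves the barrier, counted from the separated molecules, by 0.9 kcal/mol: the two values count as about the same.

Enthalpy comes next, and the computed figure is a barrier of 22.3 kcal/mol above the separated molecules, in enthalpy at ωB97M-V/def2-TZVP//B3LYP-D3(BJ)/def2-SVP in the gas phase. At B3LYP-D3(BJ)/def2-SVP in the gas phase, enthalpy in place of electronic energy moves the barrier, counted from the separated molecules, by 0.5 kcal/mol: the two values count as about the same.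

Free energy is the following kind, and for it the calculation arrives at a barrier of 35.0 kcal/mol above the separated molecules, in free energy (harmonic, 1 atm) at ωB97M-V/def2-TZVP//B3LYP-D3(BJ)/def2-SVP in the gas phase. At B3LYP-D3(BJ)/def2-SVP in the gas phase, free energy (harmonic, 1 atm) in place of electronic energy raises the barrier, counted from the separated molecules, by 13.2 kcal/mol.

The vibrations can be handled in another way. The treatment of low modes after Grimme gives each vibration an entropy between that of a harmonic oscillator and that of a free rotor, closer to the rotor the softer the vibration, while zero-point energy and enthalpy stay harmonic. Under that treatment the saddle point has a barrier of 36.0 kcal/mol above the separated molecules, in free energy (low modes after Grimme, 1 atm) at ωB97M-V/def2-TZVP//B3LYP-D3(BJ)/def2-SVP in the gas phase.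

The standard state is the remaining choice. Taken at the other standard state, the harmonic treatment comes to a barrier of 33.1 kcal/mol above the separated molecules, in free energy (harmonic, 1 M) at ωB97M-V/def2-TZVP//B3LYP-D3(BJ)/def2-SVP in the gas phase. At that same standard state, the treatment of low modes comes to a barrier of 34.1 kcal/mol above the separated molecules, in free energy (low modes after Grimme, 1 M) at ωB97M-V/def2-TZVP//B3LYP-D3(BJ)/def2-SVP in the gas phase.

And where does the step lead? The path shows a -22.8 kcal/mol reaction energy between the minima at the two ends of the path, in electronic energy at B3LYP-D3(BJ)/def2-SVP in the gas phase. The same path shows a -26.3 kcal/mol reaction energy between the minima at the two ends of the path, in electronic energy at ωB97M-V/def2-TZVP//B3LYP-D3(BJ)/def2-SVP in the gas phase.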